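`CC[C:7]#[N+:1][CH-:5]/[C:2](C(F)(F)F)=[N:3]/C`

An ethyl group sits on C7, a trifluoromethyl group on C2 and a methyl group on N3 in `CC[C:7]#[N+:1][CH-:5]/[C:2](C(F)(F)F)=[N:3]/C>>CC[c:7]1[n:1][cH:5][c:2](C(F)(F)F)[n:3]1C`. As drawn, from left to right, this step is a ring closure of a C-imidoyl nitrile ylide to an imidazole. In the reactant, C7, N1, C5, C2 and N3 form an open chain, with C7 and N3 at its two ends. C7 is triply bonded to N1, which bears a formal positive charge. C5, the next atom along, bears one hydrogen and a formal negative charge, and it is singly bonded to C2. N3 is doubly bonded to C2. The new bond is C7-N3, which forms between the two ends of the chain and closes a five-membered ring. In a Kekulé drawing of the imidazole, C7-N1 drops to a double bond. In that same drawing, C2-N3 drops to a single bond and C5-C2 rises to a double bond. In the product, N3 is a ring nitrogen bonded to three carbons: C2, C7 and the methyl carbon. The formal charges of N1 and C5 are gone. The barriers told here are electronic energies, all at B3LYP-D3(BJ)/def2-SVP; the zero of every barrier is the reactant at its lowest located minimum; a solvent model enters by single points alone, on the geometries optimised in the gas phase. From the gas phase to a conductor-like polarizable continuum model of acetonitrile this step's barrier goes from 1.1 kcal/mol to 1.8 kcal/mol, and the shift is +0.7 kcal/mol. In the class as counted, 64 steps, the median shift of the barrier is +0.9 kcal/mol; eight of ten lie between +0.4 kcal/mol and +1.3 kcal/mol; this step is one of the counted; it lies within that span. With a further step of the class in view, add 0.9 kcal/mol to its barrier in the gas phase to estimate the one in the conductor-like model of acetonitrile; that estimate has a margin of 0.5 kcal/mol, the span's greatest distance from the median; the margin is on the shift alone, not on how true the continuum model is; with 0.5 kcal/mol of margin on 0.9 kcal/mol, eight cases of ten share the sign of the shift, while its size runs from +0.4 kcal/mol to +1.3 kcal/mol. Taking this step as the case, 1.1 kcal/mol plus 0.9 kcal/mol is 2.0 kcal/mol, while the conductor-like model of acetonitrile gives 1.8 kcal/mol, a distance of 0.2 kcal/mol, inside the margin; without the 0.9 kcal/mol of the rule the gap is 0.7 kcal/mol.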